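Which bonds have to be made and broken when `[BH3-:6][NH3+:8].c1ccc(/[N:7]=[CH:9]/c2ccco2)cc1>>[BH2:6][NH2:8].c1ccc([NH:7][CH2:9]c2ccco2)cc1` runs from left to right?

As drawn, from left to right, this step is a transfer of two hydrogens from an amine borane to an imine. The bonds to be made are H8-N7 and H6-C9, and the bonds to be broken are H8-N8 and B6-H6. Let us take the two molecules in turn and see where each of those atoms sits.

The left-hand molecule, `[BH3-:6][NH3+:8]`, is ammonia borane: a boron atom, B6, joined to a nitrogen atom, N8, with a formal negative charge on B6 and a formal positive charge on N8. B6 carries three hydrogens, and H6 is the one of them that reacts. N8 also carries three hydrogens, and H8 is the one that reacts.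

The other molecule, `[CH:9](=[N:7]\c1ccccc1)/c1ccco1`, is an imine. Its carbon, C9, is double-bonded to its nitrogen, N7. N7 carries a phenyl ring and no hydrogen. C9 carries one hydrogen and a furan ring, joined through the ring carbon next to the ring oxygen. The furan ring has five atoms, and the phenyl ring has six.

Now trace the two hydrogens. H8 leaves N8 and ends on N7. H6 leaves B6 and ends on C9. C9-N7 drops to a single bond.

In the product `[BH2:6][NH2:8]`, B6 and N8 each bear two hydrogens and no formal charge. The product `c1ccc([NH:7][CH2:9]c2ccco2)cc1` is a secondary amine: N7 now bears the former H8, and C9 bears the former H6 as its new hydrogen.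

Geometries from B3LYP-D3(BJ)/def2-SVP; on them electronic energies in the gas phase, barriers from the separated molecules. Between B3LYP-D3(BJ)/def2-SVP and B3LYP-D3(BJ)/def2-TZVP this step's barrier moves by +4.6 kcal/mol: from 5.8 kcal/mol to 10.4 kcal/mol. The class's own record, 52 steps computed alike: a median move of +4.4 kcal/mol, eight of ten from +4.1 kcal/mol to +5.5 kcal/mol: this step lies inside that span. What to allow for on a next step of this class computed alike: 1.1 kcal/mol around the barrier at B3LYP-D3(BJ)/def2-SVP with the class's median added, as in eight of ten or more of these steps. This step's own sum, 10.2 kcal/mol, misses its barrier at B3LYP-D3(BJ)/def2-TZVP by 0.2 kcal/mol: within the allowance; without the median added the miss is 4.6 kcal/mol; this step is itself among the 52 steps counted.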